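What sits on the atoms that react, and how much can be trusted from the drawing alone? The step as drawn is `CC[B:3](CC)[C@@H:9]1[CH:4]=[CH:6][C:1](C#N)=[CH:7]1>>CC[B:3](CC)[C@H:4]1[CH:9]=[CH:7][C:1](C#N)=[CH:6]1`. The ring has five carbons. B3 carries two ethyl groups and stands on C9, a ring carbon with one hydrogen. C4, which also carries one hydrogen, is a direct neighbour of C9, and C7 is the other neighbour. The cyano group stands on C1, a ring carbon bonded to C6 and C7. The drawing demands this much: B3-C9 breaks and B3-C4 forms. C4-C6 drops to a single bond, and so does C1-C7. C9-C7 rises to a double bond, and so does C6-C1.

The step drawn here, read from left to right, is a [1,5]-sigmatropic shift of a boryl group around a cyclopentadiene ring. The two sides of this step are mirror images of one molecule, which a drawing without stereo marks does not show: the step is degenerate.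

What does the drawing leave open? How high is the saddle point between the two sides, and how firmly is that height tied to the level used? The saddle point and the minima on both sides were optimised at B3LYP-D3(BJ)/def2-SVP, and every other level here is a single point on those geometries. One convention comes ahead of any number: unless something else is named, barriers are counted from the reactant at its lowest located minimum and given in electronic energy, in the gas phase, at B3LYP-D3(BJ)/def2-SVP.

The calculation starts with a 4.3 kcal/mol barrier above the reactant at its lowest located minimum, in electronic energy at B3LYP-D3(BJ)/def2-SVP in the gas phase. Between the two ends of the step stands a reaction energy of 0.0 kcal/mol between the reactant and the product, each at its lowest located minimum, in electronic energy at B3LYP-D3(BJ)/def2-SVP in the gas phase.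

Three further levels remain to be questioned, each on its own. The first single point yields a 2.9 kcal/mol barrier above the reactant at its lowest located minimum, in electronic energy at M06-2X/6-311+G(d,p)//B3LYP-D3(BJ)/def2-SVP in the gas phase. What of the two ends? Here the result is a reaction energy of 0.0 kcal/mol between the reactant and the product, each at its lowest located minimum, in electronic energy at M06-2X/6-311+G(d,p)//B3LYP-D3(BJ)/def2-SVP in the gas phase. How large is the shift? In electronic energy in the gas phase, the change from B3LYP-D3(BJ)/def2-SVP to M06-2X/6-311+G(d,p)//B3LYP-D3(BJ)/def2-SVP lowers the barrier, counted from the reactant at its lowest located minimum, by 1.4 kcal/mol.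

The second single point needs the same three questions. Its barrier is a 3.6 kcal/mol barrier above the reactant at its lowest located minimum, in electronic energy at ωB97M-V/def2-TZVP//B3LYP-D3(BJ)/def2-SVP in the gas phase. Its ends are separated by a reaction energy of 0.0 kcal/mol between the reactant and the product, each at its lowest located minimum, in electronic energy at ωB97M-V/def2-TZVP//B3LYP-D3(BJ)/def2-SVP in the gas phase. As for the shift, in electronic energy in the gas phase, the change from B3LYP-D3(BJ)/def2-SVP to ωB97M-V/def2-TZVP//B3LYP-D3(BJ)/def2-SVP moves the barrier, counted from the reactant at its lowest located minimum, by 0.7 kcal/mol: the two values count as about the same.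

One level is left to check. It brings a 4.6 kcal/mol barrier above the reactant at its lowest located minimum, in electronic energy at ωB97X-D/6-311+G(d,p)//B3LYP-D3(BJ)/def2-SVP in the gas phase. For the ends it brings a reaction energy of 0.0 kcal/mol between the reactant and the product, each at its lowest located minimum, in electronic energy at ωB97X-D/6-311+G(d,p)//B3LYP-D3(BJ)/def2-SVP in the gas phase. The last question is the shift once more: in electronic energy in the gas phase, the change from B3LYP-D3(BJ)/def2-SVP to ωB97X-D/6-311+G(d,p)//B3LYP-D3(BJ)/def2-SVP moves the barrier, counted from the reactant at its lowest located minimum, by 0.3 kcal/mol: the two values count as about the same.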